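The forecaster's first look went to the two ends of this drawing: `C[Si](C)(C)Cc1ccc[c:9]([N:1]=[N+:6]=[N-:5])[n:7]1>>C[Si](C)(C)Cc1ccc[c:9]2[n:1][n:6][n:5][n:7]12`. As drawn, from left to right, this step is an azide-tetrazole ring closure.

I read the drawing slowly and commit to each line. C9 sits in a six-membered ring and is bonded to the ring nitrogen N7. C9 also carries the azide chain, which runs N1, then N6, then N5. N5 is the free end of that chain. On the other side of N7, a ring carbon carries the trimethylsilylmethyl group. The chain has formal charges, plus on N6 and minus on N5. The product is drawn with no formal charges. One bond forms, and it is N7-N5. Nothing is drawn as breaking. The product has a five-membered ring fused to the six-membered one. That is my map, and I trust it.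

Now I follow the forecaster, one step at a time. The forecaster reasoned that the azide chain would have to bend toward N7 and give up its straight line. It thought part of the barrier would be the cost of that motion. The forecaster judged the trimethylsilylmethyl group a weak donor. The forecaster argued that this group should make N7 a slightly better nucleophile. The forecaster thought the electron-poor ring would work against that donation a little. The forecaster concluded that the silyl group would change the barrier only slightly.

Next comes the geometry. The forecaster pictured N5 and N7 as nonbonded in the reactant and singly bonded in the product. It reasoned that their distance at the transition state would lie between those two ends. The forecaster expected the bond to be still long there. The forecaster reasoned that the bending and the charge transfer would be midway at that point. It assumed a product more stable than the reactant. The forecaster concluded that the transition state would be central rather than late.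

That leaves me three questions. How high is the climb? How long is the closing bond at the top? What does the top look like? I take them in that order, and I turn to the calculation.

I need an energy scale now. What follows is electronic energy at ωB97M-V/def2-TZVP on geometries from B3LYP-D3(BJ)/def2-SVP in the gas phase wherever nothing else is named, with each barrier counted from the reactant at its lowest located minimum. So, how high? In the calculation, the barrier in electronic energy above the reactant at its lowest located minimum in the gas phase, always with the saddle point and the minima on both sides as optimised at B3LYP-D3(BJ)/def2-SVP, comes to 19.1 kcal/mol at B3LYP-D3(BJ)/def2-SVP, 21.0 kcal/mol at M06-2X/6-311+G(d,p), 19.9 kcal/mol at M06-2X/6-31G(d), 20.3 kcal/mol at ωB97X-D/def2-TZVP and 18.9 kcal/mol at ωB97M-V/def2-TZVP. The blind forecast of 23.0 kcal/mol for the barrier in electronic energy above the reactant at its lowest located minimum at ωB97M-V/def2-TZVP//B3LYP-D3(BJ)/def2-SVP in the gas phase came out 4.1 kcal/mol too high.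

I want the far side of the climb too. The closed ring comes with a reaction energy in electronic energy between the separate, relaxed molecules of the two sides at ωB97M-V/def2-TZVP//B3LYP-D3(BJ)/def2-SVP in the gas phase that comes to -6.8 kcal/mol.

Now the medium, one continuum model at a time. Acetonitrile comes up here: going from the gas phase to a conductor-like polarizable continuum model of acetonitrile at B3LYP-D3(BJ)/def2-SVP, in electronic energy, lowers the barrier, counted from the reactant at its lowest located minimum, by 1.5 kcal/mol. A second model of that solvent gives this: going from the gas phase to the SMD (solvation model based on density) continuum model of acetonitrile at B3LYP-D3(BJ)/def2-SVP, in electronic energy, lowers the barrier, counted from the reactant at its lowest located minimum, by 2.3 kcal/mol. I turn to toluene: going from the gas phase to a conductor-like polarizable continuum model of toluene at B3LYP-D3(BJ)/def2-SVP, in electronic energy, moves the barrier, counted from the reactant at its lowest located minimum, by 0.7 kcal/mol, which counts as about the same. The second toluene model closes the set: going from the gas phase to the SMD (solvation model based on density) continuum model of toluene at B3LYP-D3(BJ)/def2-SVP, in electronic energy, lowers the barrier, counted from the reactant at its lowest located minimum, by 1.5 kcal/mol.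

On to the closing bond itself. The optimised path holds an N7-N5 distance of 1.36 Å at the product end of the path and an N7-N5 distance of 2.01 Å at the transition state. The forecast of 1.95 Å for N7-N5 came out 0.06 Å too short, which counts as a hit.

Now I look at the two atoms that meet. Bond orders are Wiberg bond orders in the IAO basis and charges are IAO charges, at B3LYP-D3(BJ)/def2-SVP. The ring nitrogen carries -0.34 e on N7 at the reactant end of the path and -0.21 e on N7 at the transition state. The chain end carries -0.14 e on N5 at the reactant end of the path and -0.09 e on N5 at the transition state.

How far has the closing come? The computed structure has an N7-N5 bond order of 0.42. Beside it stand a C9-N1 bond order of 1.16 and an N6-N5 bond order of 2.09. The path has a single stage. N7-N5 stands at 35% of its change in bond order at the transition state. The blind forecast that the transition state would be central does not hold: the transition state is early.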